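Student: I keep seeing different numbers quoted as the barrier of one step; which of them is the barrier?

Tutor: Let us take a real step and look at the structures before any energy. Here it is: `C[C:2](=[S:4])[O:6][c:8]1cccc(-c2cccc(Cl)c2)c1>>C[C:2]([S:4][c:8]1cccc(-c2cccc(Cl)c2)c1)=[O:6]`. On the left, C2 carries a methyl group, is double-bonded to S4 and single-bonded to O6, and O6 holds the aromatic ring through C8. That ring bears a second aromatic ring, which carries a chlorine. On the right, the ring sits on S4 and C2 still carries its methyl group. The bond C8-S4 forms and the bond C8-O6 breaks. O6-C2 rises to a double bond, and C2-S4 drops to a single bond.

The step drawn here, read from left to right, is a 1,3 shift of an aryl group from oxygen to sulfur in O-aryl thiono compounds.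

So there are three open questions. How high is the saddle point? How far does that figure move with the kind of energy? Where does the count start?

Energies are given in electronic energy at ωB97M-V/def2-TZVP//B3LYP-D3(BJ)/def2-SVP in the gas phase and a barrier is counted from the reactant at its lowest located minimum, unless something else is named. For this saddle point the calculation finds a 43.7 kcal/mol barrier at ωB97M-V/def2-TZVP//B3LYP-D3(BJ)/def2-SVP in the gas phase, in electronic energy, above the reactant at its lowest located minimum.

Now go through the kinds of energy in turn. The next kind gives a 41.9 kcal/mol barrier at ωB97M-V/def2-TZVP//B3LYP-D3(BJ)/def2-SVP in the gas phase, in electronic energy with zero-point energy, above the reactant at its lowest located minimum. Then comes a 41.9 kcal/mol barrier at ωB97M-V/def2-TZVP//B3LYP-D3(BJ)/def2-SVP in the gas phase, in enthalpy, above the reactant at its lowest located minimum. The harmonic vibrations yield a 42.2 kcal/mol barrier at ωB97M-V/def2-TZVP//B3LYP-D3(BJ)/def2-SVP in the gas phase, in free energy (harmonic, 1 atm), above the reactant at its lowest located minimum.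

The treatment of low modes after Grimme gives each vibration an entropy between that of a harmonic oscillator and that of a free rotor, nearer the rotor the softer the vibration, while zero-point energy and enthalpy stay harmonic. With that treatment the step has a 42.0 kcal/mol barrier at ωB97M-V/def2-TZVP//B3LYP-D3(BJ)/def2-SVP in the gas phase, in free energy (low modes after Grimme, 1 atm), above the reactant at its lowest located minimum.

What about the standard state? The harmonic treatment gives a 42.2 kcal/mol barrier at ωB97M-V/def2-TZVP//B3LYP-D3(BJ)/def2-SVP in the gas phase, in free energy (harmonic, 1 M), above the reactant at its lowest located minimum. The treatment of low modes gives a 42.0 kcal/mol barrier at ωB97M-V/def2-TZVP//B3LYP-D3(BJ)/def2-SVP in the gas phase, in free energy (low modes after Grimme, 1 M), above the reactant at its lowest located minimum.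

And the starting point? This step involves one molecule, so there are two ends of one path to think about. Counting from the end of the path, the saddle point stands at a 43.7 kcal/mol barrier at ωB97M-V/def2-TZVP//B3LYP-D3(BJ)/def2-SVP in the gas phase, in electronic energy, above the minimum at the reactant end of the path.

Where does the step lead? The step has a reaction energy of -11.7 kcal/mol at ωB97M-V/def2-TZVP//B3LYP-D3(BJ)/def2-SVP in the gas phase, in electronic energy, between the minima at the two ends of the path. The calculation shows a reaction energy of -10.5 kcal/mol at B3LYP-D3(BJ)/def2-SVP in the gas phase, in electronic energy, between the minima at the two ends of the path.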